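Notes on this step, starting with the drawing: `C/[N+:6]([CH2-:10])=[CH:4]/[C:5](C)=[O:1].C[C:8]#[C:3]Br>>C[N:6]1[CH2:10][C:8](C)=[C:3](Br)[C@H:4]1[C:5](C)=[O:1]`. In the nitrogen-containing reactant, N6 carries a formal plus charge, a methyl group, the methylene end C10 with its formal minus charge, and a double bond to C4. C4 carries one hydrogen and an acetyl group, attached through the carbonyl carbon C5, with O1 as the carbonyl oxygen. In the other reactant, the two alkyne carbons are C8, which carries a methyl group, and C3, which carries bromine. The step drawn here, read from left to right, is a 1,3-dipolar cycloaddition of an azomethine ylide to an alkyne.

Two bonds form: C4-C3 joins the acetyl-bearing carbon to the bromine-bearing alkyne carbon, and C10-C8 joins the methylene end to the methyl-bearing alkyne carbon. What's new in the product is a five-membered ring of N6, C10, C8, C3 and C4. C3-C8, drawn triple in the alkyne, is a ring double bond here. The formal charges are gone, N6 is a neutral ring nitrogen with a single bond to C4, and C4 is now a stereocentre.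

Both barriers count from the separated molecules, at B3LYP-D3(BJ)/def2-SVP in the gas phase, with geometries and harmonic frequencies of that level; in this class two molecules meet at the saddle point. The zero-point energy is the vibrational energy left at absolute zero; the saddle point's share less the starting point's is added to the electronic barrier. With zero-point energy the barrier of this step reads 4.3 kcal/mol, in electronic energy 3.4 kcal/mol: they differ by the correction, +0.9 kcal/mol. Four in five of 56 counted steps of the class show a correction from +0.9 kcal/mol to +1.5 kcal/mol, median +1.2 kcal/mol; this step's correction lies at the lower end of that range. An estimate for a further step of the class: its electronic barrier and 1.2 kcal/mol on top, give or take 0.3 kcal/mol; at least four counted steps in five bear that out. Tried on this step: 3.4 kcal/mol and 1.2 kcal/mol add up to 4.6 kcal/mol; the calculation gives 4.3 kcal/mol: 0.3 kcal/mol off, inside the margin.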